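Look at the drawing and at nothing else for now: `CCCC[C@H](c1cccc(OCc2ccccc2CO)c1)[OH:3].Cn1cc[n+:8]([C:1](C)=O)c1.C[C:4](=O)[O-:9]>>CCCC[C@H](c1cccc(OCc2ccccc2CO)c1)[O:3][C:1](C)=O.C[C:4](=O)[OH:9].Cn1cc[n:8]c1`. O3 is a hydroxyl oxygen on a stereogenic carbon that also carries a butyl chain and a benzene ring. That ring bears an ether link to a second benzene ring with a hydroxymethyl group, and this second hydroxyl group stands outside the bonds that change. C1 is the carbonyl carbon of the acetyl group and carries a methyl group and an oxygen. Bonded to C1 is N8, the ring nitrogen with the formal positive charge. O9 is the acetate oxygen with the formal negative charge, bonded to C4, which carries a methyl group and the other oxygen.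

The step is an acyl transfer from an acyl imidazolium ion to an alcohol, with a carboxylate taking the proton.

Between the two sides, O3-C1 forms, H3-O9 forms, C1-N8 breaks and O3-H3 breaks. What has to be known? At the transition state, does H3 sit on O3, on O9, or between them? Is C1 bonded to N8, to O3, or to both? The drawing stops here.

Take H3. The computation gives an O3-H3 separation of 1.00 Å at the reactant end and O3-H3 measuring 1.30 Å in the transition state. On the side of the acetate, the optimised structures have H3-O9 measuring 1.14 Å in the transition state and H3-O9 measuring 0.99 Å in the path's last minimum.

Now C1, and its bond to the imidazole nitrogen: the computed values are C1-N8 measuring 1.44 Å at the reactant end and C1-N8 measuring 1.53 Å at the saddle point. Its bond to the alcohol oxygen shows O3-C1 of length 1.86 Å at the saddle and O3-C1 measuring 1.36 Å at the product end.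

Distances between different pairs of atoms leave a question open: how much bond is there in each pair? For this, the bond orders are Wiberg values, by GFN2-xTB. Around H3, the saddle point has O3-H3 with a bond order of 0.30 in the transition structure and H3-O9 with a bond order of 0.53. Around C1, it has C1-N8 with a bond order of 0.80 and O3-C1 with a bond order of 0.42. And what of the bond between the acetate carbon and the oxygen that receives H3? Here the saddle point has C4-O9 with a bond order of 1.31.

How much energy does this arrangement cost? For the energies, barriers are counted from the reactant-side minimum, in gas-phase electronic energy; in that minimum the molecules lie together as a single complex. The origin of structures and energies is OrbMol v2, a neural network potential. The potential mimics ωB97M-V with def2-TZVPD. A small network trained on like steps at the potential's target DFT level corrected each electronic energy. The computed step has a 20.5 kcal/mol barrier. And where does the step finish? The calculation assigns it a reaction energy that comes to -7.9 kcal/mol, from start to end of the path, where the products lie together as one complex. The start is one located arrangement of the partners, in one conformer, which need not be the lowest. Electronic energies contain no zero-point energy, and a hydrogen moves in this step. The path ends with the imidazole off the carbon, and a shallow adduct in between cannot be ruled out at the reference level.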